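The structure is drawn as follows: `[cH:6]1[c:4]([c:5](ccc1)[N+:1](=[O:7])[O-])-[c:9]1[n:8]ccc2[c:2]1C(=C(/C(C2=O)=N/C)Br)[OH:10]`. At one end a methyl group sits on an imine nitrogen, and the carbon of that imine belongs to a six-membered carbocycle. Going around this ring, the next atoms are a ketone carbon, two atoms shared with a pyridine ring, a carbon bearing the hydroxyl oxygen O10, and a carbon bearing bromine, which leads back to the imine carbon. From the shared atom beside the ketone, two ring carbons with hydrogens lead to N8 in the pyridine ring. N8 is bonded to C9, and C9 carries a benzene ring through the single bond C4-C9. This bond is the moving part, and all other bonds stay in place throughout. The motion is a rotation about the bond linking two aromatic rings, by way of the flat form. Around C4-C9, C5 bears a nitro group, C6 bears a hydrogen, C2 belongs to a fused ring and N8 is bare. The neural network potential OrbMol v2 yielded both geometries and energies.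

The drawing leaves several questions open. Which atoms meet as the rings pass? How far do the two ring planes turn? What gap remains at each meeting? Does the group on C5 stay still? How tall is the barrier, and do the two ends differ in energy?

The shape is followed at the start, at the saddle point and at the end. In the flat form C5 lines up with N8, and C6 with C2. The angle between the two ring planes moves from about 85° through 17° in the transition structure to about 85°. The dihedral angle C5-C4-C9-C2 measures 159° at the saddle. At the start the angle C5-C4-C9 is 125°, at the transition state 120°, at the end 125°. Where C5 passes N8, N1···N8 closes to 2.52 Å at the saddle point. Where C6 passes C2, the nearest approach is H6···O10 at 2.01 Å. The potential was fitted to ωB97M-V/def2-TZVPD. The group joined through C5-N1 turns as well. The measure is gas-phase electronic energy, from the starting minimum. The passage has a barrier of 16.8 kcal/mol. The path was followed from a single starting conformer. End minus start is 0.1 kcal/mol, too little to call one the lower. Only this passage was computed, not the one that brings C5 past C2.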